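Two bonds change in `C1[C@H]2[C@H](N(c3cn[c:3](c(C)c3)[Cl:9])C2)CNC1.c1ccc[n-:6]1>>c1ccc[n:6]1-[c:3]1ncc(cc1C)N1C[C@H]2CCNC[C@@H]12.[Cl-:9]`: C3-N6 forms and C3-Cl9 breaks. In kind, the step is an attack by an anionic nucleophile at a halogen-bearing aromatic carbon. In the substrate, C3 stands in a six-membered ring between the ring nitrogen and the carbon that carries the methyl group, and it bears Cl9. In the pyrrolide, N6 belongs to a five-membered ring. The negative charge stands on N6 on the left side and on Cl9 on the right side. The amine group with its two fused rings keeps all its bonds as drawn.

How high is the barrier of this step? Which kind of energy does that number belong to, and from which zero is it counted?

For the numbers, gas-phase electronic energy is meant, measured from the separate molecules, save where noted. The source of the coordinates and energies is OrbMol v2, a neural network potential. For this saddle point the calculation shows a barrier of 6.7 kcal/mol in electronic energy above the separate molecules. The path started from one starting conformer.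

Does that number stay when the kind of energy changes? The treatment of low modes after Grimme places the entropy of each vibration between that of a harmonic oscillator and that of a free rotor, closer to the rotor the softer the vibration, while zero-point energy and enthalpy stay harmonic. Turning to free energy, the same saddle point has a barrier of 19.5 kcal/mol in free energy (298 K and 1 atm, Grimme's treatment of low modes) above the separated molecules. In free energy, the barrier from the separate molecules lies 12.8 kcal/mol higher than in electronic energy.

Does the zero matter as well? Two partners offer two zeros: the isolated molecules, and the two molecules bound to each other in one minimum. The second zero gives a barrier of 33.9 kcal/mol in electronic energy above the complex of the two partners. From the partners' complex the electronic barrier is 27.2 kcal/mol higher than from the separate molecules. In free energy, the second zero gives a barrier of 33.3 kcal/mol in free energy above the complex of both partners.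

What stands on the product side? C3 bears N6 through the new bond, and Cl9 is a chloride anion. This step has a -21.2 kcal/mol reaction energy in electronic energy between the two end minima, with the products together as one complex (a count from the complex of the reactants, not from the isolated molecules). The potential imitates ωB97M-V in def2-TZVPD. To agree with DFT on like steps, the energy of the saddle point was lowered by three tenths of a kcal/mol.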